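`O=[S@@:7]1[CH2:6][CH:9]=[CH:4][CH2:8][O:1]1`

Both reactions open a six-membered ring built from S7, C6, C9, C4, C8 and O1, and both undergo the same change, written here for the hydrogen member: `O=[S@@:7]1[CH2:6][CH:9]=[CH:4][CH2:8][O:1]1>>O=[S:7]=[O:1].[CH2:6]=[CH:9][CH:4]=[CH2:8]`. Two bonds break, C6-S7 and C8-O1. C6-C9 and C4-C8 rise to double bonds, C9-C4 drops to a single bond, and O1-S7 rises to a double bond. S7 and O1 leave as sulfur dioxide, and the four carbons leave as a diene.

The one change lies on C9, where a 2-furyl group replaces the hydrogen: `O=[S@@:7]1[CH2:6][C:9](c2ccco2)=[CH:4][CH2:8][O:1]1`. The diene of this member is `[CH2:8]=[CH:4][C:9](=[CH2:6])c1ccco1`. C9 keeps its bonds to C6 and C4 and stands next to C6, the carbon that loses its bond to S7. C8 is reached from C9 through C4. What does the group do to the barrier? What happens at the bond beside it, and what happens at the other breaking bond?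

As for the energies, unless something else is named, an energy here is an electronic energy at ωB97M-V/def2-TZVP on geometries from B3LYP-D3(BJ)/def2-SVP in the gas phase, and a barrier is counted from the reactant at its lowest located minimum. In the calculation, going from the hydrogen member to the 2-furyl member lowers the barrier in electronic energy above the reactant at its lowest located minimum at ωB97M-V/def2-TZVP//B3LYP-D3(BJ)/def2-SVP in the gas phase by 1.5 kcal/mol, from 27.0 kcal/mol to 25.5 kcal/mol. For comparison, the barrier in electronic energy above the reactant at its lowest located minimum at B3LYP-D3(BJ)/def2-SVP in the gas phase for the hydrogen member, 21.2 kcal/mol, and that for the 2-furyl member, 20.8 kcal/mol, are about the same.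

Now the transition states. In both members the reacting atoms form a ring of six atoms at the transition state, and the shape is exo. By bond order is meant the Wiberg bond order in the IAO basis, by charge the IAO charge, at B3LYP-D3(BJ)/def2-SVP. The inspection starts at the bond beside the 2-furyl group. For this bond, C6-S7 at the transition state of the hydrogen member, 2.35 Å, is longer than that bond at the transition state of the 2-furyl member, 2.22 Å. At the other breaking bond, C8-O1 at the transition state of the hydrogen member, 1.95 Å, is shorter than that bond at the transition state of the 2-furyl member, 2.01 Å. On the question of how evenly the bonds change, C8-O1 and C6-S7 are about equally far along at the transition state of the hydrogen member. As for the position along the path, the transition state is central in both members.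

The two atoms of the departing sulfur dioxide unit carry charges that can be set side by side: the charge on O1 at the transition state of the hydrogen member, -0.66 e, is more positive than that at the transition state of the 2-furyl member, -0.69 e, and the charge on S7 at the transition state of the 2-furyl member, 1.27 e, is more positive than that at the transition state of the hydrogen member, 1.24 e. At the carbon ends of the breaking bonds, the two members are about the same in the charge on C6 and the charge on C8, all at the transition state. The step ends at the separated sulfur dioxide and diene, and for this end point the reaction energy in electronic energy between the separate, relaxed molecules of the two sides at ωB97M-V/def2-TZVP//B3LYP-D3(BJ)/def2-SVP in the gas phase for the 2-furyl member, 12.0 kcal/mol, is higher than that for the hydrogen member, 8.8 kcal/mol.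

Does the barrier go along with the C6-S7 distance at the transition state in this pair?

In this pair the lower barrier in electronic energy above the reactant at its lowest located minimum at ωB97M-V/def2-TZVP//B3LYP-D3(BJ)/def2-SVP in the gas phase goes with the shorter C6-S7 distance at the transition state.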